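`C[S:8][O:6][CH2:7][C:2]#[C:1]c1cccnc1`

On the left of the reaction a sulfur atom, S8, carries a methyl group and is bonded to the oxygen atom O6. O6 is bonded to the methylene carbon C7, and C7 is attached to the alkyne carbon C2. The other alkyne carbon, C1, bears a pyridyl ring, joined through a ring carbon meta to the ring nitrogen. The reaction as drawn is `C[S:8][O:6][CH2:7][C:2]#[C:1]c1cccnc1>>C[S@@:8](=[O:6])[C:1](c1cccnc1)=[C:2]=[CH2:7]`. As drawn, from left to right, this step is a [2,3]-sigmatropic rearrangement of a propargylic sulfenate to an allenyl sulfoxide. Reading the two sides against each other, the bond C1-S8 forms and the bond C7-O6 breaks. C2-C7 rises to a double bond, and O6-S8 rises to a double bond as well. C1-C2 is drawn triple on the left and double on the right. The saddle point and the minima on both sides were optimised at B3LYP-D3(BJ)/def2-SVP in the gas phase, and every other level here is a single point on those structures. At that saddle point the reacting atoms form a ring of five atoms: C1, C2, C7, O6 and S8. How high does the saddle point stand above the reactant, and how far does that number differ from level to level? Where does the product lie relative to the reactant at each of them?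

Unless the sentence names something else, read every energy as electronic energy at B3LYP-D3(BJ)/def2-SVP in the gas phase and every barrier as measured from the reactant at its lowest located minimum. The differences come first, and the dispersion term opens them. At B3LYP-D3(BJ)/def2-SVP, in electronic energy, the D3(BJ) dispersion term lowers the barrier, counted from the reactant at its lowest located minimum, by 3.7 kcal/mol. A different functional and basis set are next, and with B3LYP-D3(BJ)/def2-SVP as the reference, PBE0-D3(BJ)/def2-TZVP//B3LYP-D3(BJ)/def2-SVP gives a barrier, counted from the reactant at its lowest located minimum, that is 4.6 kcal/mol lower, in electronic energy in the gas phase. A third functional is then taken with two basis sets. For the first of these, with B3LYP-D3(BJ)/def2-SVP as the reference, ωB97X-D/6-311+G(d,p)//B3LYP-D3(BJ)/def2-SVP gives a barrier, counted from the reactant at its lowest located minimum, that is 4.5 kcal/mol higher, in electronic energy in the gas phase. For the second, with B3LYP-D3(BJ)/def2-SVP as the reference, ωB97X-D/def2-TZVP//B3LYP-D3(BJ)/def2-SVP gives a barrier, counted from the reactant at its lowest located minimum, that is 1.2 kcal/mol higher, in electronic energy in the gas phase.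

Now the barriers themselves, in the same order of levels. The optimised structures carry a 21.5 kcal/mol barrier in electronic energy above the reactant at its lowest located minimum at B3LYP-D3(BJ)/def2-SVP in the gas phase. The same basis set with the dispersion term taken out gives a 25.2 kcal/mol barrier in electronic energy above the reactant at its lowest located minimum at B3LYP/def2-SVP//B3LYP-D3(BJ)/def2-SVP in the gas phase. The next single point carries a 16.9 kcal/mol barrier in electronic energy above the reactant at its lowest located minimum at PBE0-D3(BJ)/def2-TZVP//B3LYP-D3(BJ)/def2-SVP in the gas phase. The two remaining single points have a 26.0 kcal/mol barrier in electronic energy above the reactant at its lowest located minimum at ωB97X-D/6-311+G(d,p)//B3LYP-D3(BJ)/def2-SVP in the gas phase and a 22.7 kcal/mol barrier in electronic energy above the reactant at its lowest located minimum at ωB97X-D/def2-TZVP//B3LYP-D3(BJ)/def2-SVP in the gas phase.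

The product side remains, again in the same order. The optimised structures carry a 6.0 kcal/mol reaction energy in electronic energy between the reactant and the product, each at its lowest located minimum at B3LYP-D3(BJ)/def2-SVP in the gas phase. With the dispersion term taken out, the calculation arrives at a 9.8 kcal/mol reaction energy in electronic energy between the reactant and the product, each at its lowest located minimum at B3LYP/def2-SVP//B3LYP-D3(BJ)/def2-SVP in the gas phase. The next single point carries a -6.6 kcal/mol reaction energy in electronic energy between the reactant and the product, each at its lowest located minimum at PBE0-D3(BJ)/def2-TZVP//B3LYP-D3(BJ)/def2-SVP in the gas phase. The two remaining single points have a 4.5 kcal/mol reaction energy in electronic energy between the reactant and the product, each at its lowest located minimum at ωB97X-D/6-311+G(d,p)//B3LYP-D3(BJ)/def2-SVP in the gas phase and a -4.0 kcal/mol reaction energy in electronic energy between the reactant and the product, each at its lowest located minimum at ωB97X-D/def2-TZVP//B3LYP-D3(BJ)/def2-SVP in the gas phase.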